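Both reactions start from the same five-membered ring, with an acetyl group on its nitrogen and one carbon-carbon double bond. Drawn for one member, the reaction is `CC(=O)N1[CH2:8][CH:9]=[C:7](c2cccc(C(F)(F)F)c2)[CH2:3]1>>CC(=O)n1[cH:8][cH:9][c:7](-c2cccc(C(F)(F)F)c2)[cH:3]1.[H][H]`. In the same step, H8 leaves C8 and H3 leaves C3: H8-C8 and C3-H3 break, and H8-H3 forms. C8-C9 and C7-C3 gain double-bond character, and C9-C7 drops to a single bond.

One thing differs: the group on C7. In one member it is 3-(trifluoromethyl)phenyl, in the other trimethylsiloxy, as in `CC(=O)N1[CH2:8][CH:9]=[C:7](O[Si](C)(C)C)[CH2:3]1`. C7 itself holds neither departing hydrogen. It stands next to C3, which gives up H3, and two bonds from C8, which gives up H8. What does this change do to the barrier, and what does it do to each of the two carbon-hydrogen bonds?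

The barrier comes to the question here. Energies are given in electronic energy at ωB97M-V/def2-TZVP//B3LYP-D3(BJ)/def2-SVP in the gas phase and a barrier is counted from the minimum at the reactant end of the path, unless something else is named. In the calculation, from the trimethylsiloxy member to the 3-(trifluoromethyl)phenyl member the barrier in electronic energy above the minimum at the reactant end of the path at ωB97M-V/def2-TZVP//B3LYP-D3(BJ)/def2-SVP in the gas phase goes down by 2.1 kcal/mol, from 62.7 kcal/mol to 60.6 kcal/mol.

The group stands next to C3. The bond to look at now is C3-H3, beside H8-C8. How long are the two at the transition state? H8-C8 at the transition state of the trimethylsiloxy member, 1.52 Å, and C3-H3, 1.52 Å, are about the same. Next, H8-C8 at the transition state of the 3-(trifluoromethyl)phenyl member, 1.53 Å, is longer than C3-H3, 1.49 Å.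

How far has each bond come? The bond orders are of Wiberg's kind, in the IAO basis, at B3LYP-D3(BJ)/def2-SVP. In these terms, at the transition state of the trimethylsiloxy member, C3-H3 and H8-C8 are about equally far along, and at the transition state of the 3-(trifluoromethyl)phenyl member, H8-C8 and C3-H3 are about equally far along.

Where on the path does the transition state stand? The transition state is central in both members. Setting the pair side by side, the two members are about the same in the H8-H3 distance, the H8-C8 distance, the C3-H3 distance, the mean share of their change in bond order that the three forming and breaking bonds have made and the synchronicity, all at the transition state.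

Where does the step end? The reaction energy in electronic energy between the minima at the two ends of the path at ωB97M-V/def2-TZVP//B3LYP-D3(BJ)/def2-SVP in the gas phase for the trimethylsiloxy member, 19.8 kcal/mol, is higher than that for the 3-(trifluoromethyl)phenyl member, 15.9 kcal/mol.

How far does the barrier hang on the level of theory? The calculation comes to a 59.6 kcal/mol barrier in electronic energy above the minimum at the reactant end of the path at B3LYP-D3(BJ)/def2-SVP in the gas phase for the trimethylsiloxy member. Beside it stands a 58.0 kcal/mol barrier in electronic energy above the minimum at the reactant end of the path at B3LYP-D3(BJ)/def2-SVP in the gas phase for the 3-(trifluoromethyl)phenyl member.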